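How high is the barrier of this step? `N(c1c(F)ccc([c:6]1)S(=O)(=O)NC1CCCC1)(C(=O)c1ccc(c(c1)F)F)C[CH:3]=[CH2:2]>>Fc1ccc(C(N2C[CH:3][CH2:2][c:6]3c(S(=O)(NC4CCCC4)=O)ccc(c32)F)=O)cc1F` Read left to right, the step is a closure of a six-membered ring by an aryl radical at an allyl group. Now read the structures with me, and take the bonds as your opening job. Which bonds change? C2-C6 forms, and C2-C3 becomes a single bond. You will find no drawn bond that breaks. Walk round the new ring in the product: the nitrogen, its methylene neighbour, C3, C2, C6, and the aromatic carbon that bears the nitrogen. And the radical centre? It sits on C6 in the reactant and on C3 in the product.

What stands next to the reacting atoms? C6 lies between the aromatic carbon bearing the nitrogen and the aromatic carbon bearing the cyclopentyl sulfonamide group. C2 is the terminal methylene of the allyl group. The nitrogen also carries the difluorobenzoyl group.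

Two questions are open for you now. How far apart are C2 and C6 in the transition structure, and what has become of the double bond there? Take the reactant as your reference, with C2-C3 of length 1.32 Å at the path's start. At the transition state you find C2-C6 at 2.43 Å in the transition structure, alongside C2-C3 measuring 1.34 Å in the transition state. For comparison, the product has C2-C6 measuring 1.51 Å at the product end, alongside C2-C3 measuring 1.49 Å at the product end of the path.

What does that geometry cost in energy? Barriers count from the minimum at the start of the path, in gas-phase electronic energy. Behind geometries and energies stands OrbMol v2, which is a neural network potential. How high, then? This ring closure has a 1.6 kcal/mol barrier. And where does the step finish? For the step as a whole you have a reaction energy that comes to -40.5 kcal/mol from the first minimum to the last. The barrier rests on one initial conformer. The potential aims to copy ωB97M-V with def2-TZVPD.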